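`C=CC[N+:4](=[CH2:1])[O-:5].COB(OC)[C:6]#[CH:7]>>C=CC[N:4]1[CH2:1][C:6](B(OC)OC)=[CH:7][O:5]1`

`C=CC[N+:4](=[CH2:1])[O-:5].CC(C)(C)[C:6]#[CH:7]>>C=CC[N:4]1[CH2:1][C:6](C(C)(C)C)=[CH:7][O:5]1`

As drawn, from left to right, either reaction is a 1,3-dipolar cycloaddition of a nitrone to an alkyne.

One group distinguishes the two drawings: the substituent on C6 of the alkyne, a dimethoxyboryl group in the dimethoxyboryl member and a tert-butyl group in the tert-butyl member. That group stands directly on a reacting atom, for C6 is one of the two alkyne carbons that acquire a new bond. The nitrone is common to both members: N4 carries an allyl group, the oxygen O5 and a double bond to the methylene carbon C1, with a formal positive charge on N4 and a formal negative charge on O5. The alkyne is terminal in both members: C6 is triply bonded to C7, and C7 bears a hydrogen. Two bonds form, C1-C6 and O5-C7, so the substituted alkyne carbon is joined to carbon and the carbon bearing hydrogen to oxygen. No bond breaks as drawn. C1-N4 drops to a single bond, and C6-C7 drops to a double bond. Each product is a neutral ring of five atoms, running N4, C1, C6, C7, O5 and back to N4. The varied group remains on C6, and the allyl group remains on N4 with its double bond as drawn.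

No lower barrier is named where the two lie within 1.0 kcal/mol; the geometries come from B3LYP-D3(BJ)/def2-SVP for both levels; the numbers compared are electronic energies in the gas phase; a barrier means, for both members, the height above the separated molecules. For the dimethoxyboryl member the barrier at B3LYP-D3(BJ)/def2-SVP is 5.2 kcal/mol, for the tert-butyl member it is 8.8 kcal/mol; the gap is 3.6 kcal/mol, and the lower barrier is the dimethoxyboryl member's. At B3LYP-D3(BJ)/def2-TZVP the calculation gives 10.1 kcal/mol for the dimethoxyboryl member and 13.4 kcal/mol for the tert-butyl member; the dimethoxyboryl member's is the lower by 3.3 kcal/mol. The change from B3LYP-D3(BJ)/def2-SVP to B3LYP-D3(BJ)/def2-TZVP moves the dimethoxyboryl member's barrier by +4.9 kcal/mol and the tert-butyl member's by +4.6 kcal/mol; with its sign, as the tert-butyl member's barrier less the dimethoxyboryl member's, the gap reads +3.6 kcal/mol and then +3.3 kcal/mol: a move of 0.3 kcal/mol. With 334 pairs of 339 reactions of this class counted, a barrier's move has a median size of 4.8 kcal/mol, a gap's move one of 0.4 kcal/mol, and eight of ten gaps move by no more than 0.9 kcal/mol; among the 224 pairs with a called gap at B3LYP-D3(BJ)/def2-SVP the order is the same at B3LYP-D3(BJ)/def2-TZVP for 201, the other way round for none and too close to call for 23; the count takes in this pair too. With a further pair of the class in view, take the gap at B3LYP-D3(BJ)/def2-SVP as the estimate of the gap at B3LYP-D3(BJ)/def2-TZVP, usually to within 0.9 kcal/mol; a single barrier is another matter: its median move, 4.8 kcal/mol, is at least twice the gap's, 0.4 kcal/mol; the 0.9 kcal/mol comes from the spread of the gaps' moves and says nothing of the error of either level. Worked on this pair: a move of 0.3 kcal/mol, within the allowance of 0.9 kcal/mol; the order of the two holds, with the dimethoxyboryl member the lower at B3LYP-D3(BJ)/def2-SVP as at B3LYP-D3(BJ)/def2-TZVP.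

How often such an estimate holds was counted on some computed cases of the class; for further cases it may hold less often.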